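I start with what is drawn. The alcohol `Fc1ccccc1[CH2:5][OH:6]` has C5 as its benzylic carbon. C5 bears H5, the hydroxyl oxygen O6 and an aryl ring. That ring has a fluorine on the carbon next to the one that holds C5. O6 bears H6. The imine `COC[N:4]=[CH2:8]` has a terminal carbon, C8, double bonded to N4. N4 carries a methoxymethyl group.

I write the whole step out: `Fc1ccccc1[CH2:5][OH:6].COC[N:4]=[CH2:8]>>Fc1ccccc1[CH:5]=[O:6].COC[NH:4][CH3:8]`. The step drawn here, read from left to right, is an uncatalysed transfer of two hydrogens from an alcohol to an imine. I read the changes off the two sides. H5-C8 forms and H6-N4 forms. H5-C5 breaks and O6-H6 breaks. C5-O6 rises to a double bond, and C8-N4 drops to a single bond.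

Before any number I want the forecast down. The forecaster reasoned that both hydrogens would have to be partly detached at once. It reasoned that the imine carbon would be only modestly electrophilic with a neutral nitrogen. The aryl ring should help a little at C5, but the ortho fluorine should blunt that help slightly. The forecaster judged the methoxymethyl group a plain alkyl-type substituent. The forecaster inferred its figure for the barrier from these points. For the energy of the whole step the forecaster compared two parts. Adding two hydrogens across the carbon-nitrogen double bond should be strongly downhill. Removing two hydrogens from the alcohol should cost a smaller amount, since conjugation of the carbonyl with the ring should stabilise the aldehyde. The forecaster concluded that the step would release energy overall.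

I need an energy now. The level is ωB97M-V/def2-TZVP//B3LYP-D3(BJ)/def2-SVP in the gas phase, the energies are given in electronic energy and a barrier is counted from the separated molecules, unless something else is named. For this saddle point the calculation gives a barrier of 25.4 kcal/mol at ωB97M-V/def2-TZVP//B3LYP-D3(BJ)/def2-SVP in the gas phase, in electronic energy, above the separated molecules. The blind forecast of 37.0 kcal/mol for the barrier in electronic energy above the separated molecules at ωB97M-V/def2-TZVP//B3LYP-D3(BJ)/def2-SVP in the gas phase turned out 11.6 kcal/mol too high.

Where does the count start? So far I have used the separated molecules. The two partners also form a complex at the reactant end of the path. That starting point gives a barrier of 36.2 kcal/mol at ωB97M-V/def2-TZVP//B3LYP-D3(BJ)/def2-SVP in the gas phase, in electronic energy, above the complex of the two partners. Counted from the complex of the two partners the barrier in electronic energy at B3LYP-D3(BJ)/def2-SVP in the gas phase is 14.9 kcal/mol higher than counted from the separated molecules. One caution: in a basis of this size each partner borrows the other's basis functions once the two are close, which lowers the complex and the transition state by a few kcal/mol against the separated molecules (basis-set superposition).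

Now the method. I keep the structures and change only the level. Level after level on the same structures (the saddle point and the minima on both sides, from B3LYP-D3(BJ)/def2-SVP), the barrier in electronic energy above the separated molecules in the gas phase reads 13.7 kcal/mol at B3LYP-D3(BJ)/def2-SVP, 16.3 kcal/mol at B3LYP-D3(BJ)/6-31G(d), 25.6 kcal/mol at M06-2X/def2-TZVP, 18.3 kcal/mol at ωB97X-D/def2-SVP and 25.4 kcal/mol at ωB97M-V/def2-TZVP. I go through the shifts one by one. In electronic energy in the gas phase, the change from B3LYP-D3(BJ)/def2-SVP to B3LYP-D3(BJ)/6-31G(d)//B3LYP-D3(BJ)/def2-SVP raises the barrier, counted from the separated molecules, by 2.6 kcal/mol. Next, in electronic energy in the gas phase, the change from B3LYP-D3(BJ)/def2-SVP to ωB97X-D/def2-SVP//B3LYP-D3(BJ)/def2-SVP raises the barrier, counted from the separated molecules, by 4.6 kcal/mol. Then, in electronic energy in the gas phase, the change from B3LYP-D3(BJ)/def2-SVP to M06-2X/def2-TZVP//B3LYP-D3(BJ)/def2-SVP raises the barrier, counted from the separated molecules, by 11.9 kcal/mol.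

Where does the step lead? The path has a reaction energy of -8.1 kcal/mol at ωB97M-V/def2-TZVP//B3LYP-D3(BJ)/def2-SVP in the gas phase, in electronic energy, between the minima at the two ends of the path. The same minima show a reaction energy of -10.4 kcal/mol at B3LYP-D3(BJ)/def2-SVP in the gas phase, in electronic energy, between the minima at the two ends of the path. The step also has a reaction energy of -11.8 kcal/mol at ωB97M-V/def2-TZVP//B3LYP-D3(BJ)/def2-SVP in the gas phase, in electronic energy, between the separate, relaxed molecules of the two sides. The blind forecast of -8.0 kcal/mol for the reaction energy in electronic energy between the separate, relaxed molecules of the two sides at ωB97M-V/def2-TZVP//B3LYP-D3(BJ)/def2-SVP in the gas phase turned out 3.8 kcal/mol too high.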